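`C[Si](C)(C)[C@H:8]1[CH:7]=[CH:1][O:6]1>>C[Si](C)(C)/[CH:8]=[CH:7]/[CH:1]=[O:6]`

`c1ccc(C[C@@H:8]2[CH:7]=[CH:1][O:6]2)cc1>>c1ccc(C/[CH:8]=[CH:7]/[CH:1]=[O:6])cc1`

Read from left to right, both reactions drawn here are of one class: each is a four-electron ring opening of a 2H-oxete.

One group separates the two structures: the trimethylsilyl member carries a trimethylsilyl group on C8, and the benzyl member carries a benzyl group on that same atom. Each reactant is a four-membered ring of one oxygen and three carbons, with one double bond inside the ring. C8 is the saturated ring carbon, bonded to O6 and C7, and it bears one hydrogen besides the changed group. C7 and C1 are the doubly bonded pair, and O6 closes the ring by joining C1 to C8. In the trimethylsilyl member, silicon is the atom attached to C8; in the benzyl member, a methylene carbon links C8 to the phenyl ring. The one bond that breaks in both reactions is O6-C8, and none forms. O6-C1 rises to a double bond, C7-C8 rises to a double bond, and C1-C7 drops to a single bond. The changed group therefore sits directly on an atom of the breaking bond. Each product is an open-chain aldehyde, with C1 as the carbonyl carbon, a trans double bond between C7 and C8, and the group still on C8.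

The numbers compared are electronic energies at B3LYP-D3(BJ)/def2-SVP; the two barriers have the same kind of zero: the reactant at its lowest located minimum; gaps of 1.0 kcal/mol or less are left uncalled; both media use one set of geometries, optimised in the gas phase.

In the gas phase one finds a barrier of 25.4 kcal/mol for the trimethylsilyl member and of 22.8 kcal/mol for the benzyl member, a gap of 2.6 kcal/mol with the benzyl member as the lower.

The barriers in a conductor-like polarizable continuum model of acetonitrile are 24.1 kcal/mol for the trimethylsilyl member and 21.5 kcal/mol for the benzyl member: the two lie 2.6 kcal/mol apart, and the benzyl member has the lower barrier.

Between the gas phase and the conductor-like model of acetonitrile the two barriers move by -1.3 kcal/mol (the trimethylsilyl member) and -1.3 kcal/mol (the benzyl member): taken as the benzyl member's barrier less the trimethylsilyl member's, the gap is -2.6 kcal/mol before the change and after, the same to the tenth.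

Among 368 counted pairs that 264 reactions of the class form, barriers move by 1.8 kcal/mol in the median, gaps by 0.4 kcal/mol, each taken without its sign; in eight of ten pairs the gap moves by 0.9 kcal/mol at most; of the 296 pairs whose gap is called in the gas phase, the order in the conductor-like model of acetonitrile is the same in 287, the reverse in none and too close to call in 9; the count takes in this pair too.

For a further pair of this class, what the gap is in the gas phase serves as the estimate in the conductor-like model of acetonitrile, and eight of ten stay within 0.9 kcal/mol of that; a barrier by itself moves by 1.8 kcal/mol in the median, at least twice as far as a gap (0.4 kcal/mol); none of these numbers says how accurate the continuum model is.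

Worked on this pair: a move of 0.0 kcal/mol, within the allowance of 0.9 kcal/mol; the pair's order holds: the benzyl member has the lower barrier in the gas phase and in the conductor-like model of acetonitrile.

How often such an estimate holds was counted on some computed cases of the class; for further cases it may hold less often.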